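You begin with the groups around the reacting atoms in this reaction: `C[N+:6](=[CH2:9])[CH-:4][C:10](F)=[C:1](C)[CH3:8]>>C[N:6]([CH3:9])/[CH:4]=[C:10](/F)[C:1](C)=[CH2:8]`. On the left, C8 is a methyl carbon on C1, and C9 is a methylene end on N6. The step drawn here, read from left to right, is a [1,6] shift of hydrogen from a methyl group, cis to the dipole on the far carbon of the vinyl group, to the methylene end of a vinyl azomethine ylide, giving an N-methyl-1-aminodiene.

What do you have on the left? The ylide `[CH2:9]=[N+:6](C)[CH-:4][C:10](F)=[C:1](C)[CH3:8]`, drawn with a formal plus charge on N6 and a formal minus charge on C4. And on the right? The aminodiene `[CH2:8]=[C:1](C)/[C:10](F)=[CH:4]\[N:6](C)[CH3:9]`, a neutral molecule with no formal charges, in which C9 is a methyl carbon on N6 and C8 is a methylene end on C1. Which bonds to hydrogen change? H8-C9 forms and H8-C8 breaks. What happens along the chain of heavy atoms? C8-C1 rises to a double bond, C1-C10 drops to a single bond, C10-C4 rises to a double bond, and N6-C9 drops to a single bond. What else sits at these atoms? You find a fluorine on C10, a second methyl group on C1, and a further methyl group on N6.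

Throughout this class one molecule becomes another; everything here is at B3LYP-D3(BJ)/def2-SVP in the gas phase, the geometries and harmonic frequencies too; both reaction energies are taken between the reactant and the product, each at its lowest located minimum, the reactant side's energy being taken off the product side's; 298.15 K, every species an ideal gas at 1 atm; the entropy term means minus the temperature times the entropy of the product side less that of the reactant side, so lost entropy shows as a plus. This step has an electronic reaction energy of -17.2 kcal/mol; in free energy it stands at -16.0 kcal/mol: a correction of +1.2 kcal/mol. The number of molecules stays the same, so translation and nearly all rotation carry over: the entropy term alone comes to +0.8 kcal/mol; zero-point energy and thermal enthalpy make up the other +0.4 kcal/mol of the correction. Over 17,607 computed steps of every class in which one molecule becomes another (up to 26 non-hydrogen atoms), +0.1 kcal/mol is the median correction, and from -1.6 kcal/mol to +3.1 kcal/mol lie four in five; so the rule by the count of molecules reads, for a step of no known class: its electronic reaction energy unchanged, with 3.0 kcal/mol as the margin. In this class by itself 127 steps are counted: a median correction of +1.4 kcal/mol, with four in five from +0.3 kcal/mol to +2.5 kcal/mol; the step told here stands inside that range. The class's own rule puts the reaction energy in free energy of a further step of the class at its electronic reaction energy plus 1.4 kcal/mol, margin 1.1 kcal/mol, that range's farthest reach from its median, which covers at least four in five of the counted steps; the margins told here describe the correction's spread, not the reaction energy's accuracy; 1.1 kcal/mol on a median correction of 1.4 kcal/mol: more than half: what the class adds for a further step is the direction of the correction more than a number. On this step the rule by the count of molecules adds nothing: -17.2 kcal/mol against -16.0 kcal/mol computed, 1.2 kcal/mol apart, inside the count's margin of 3.0 kcal/mol. With the class's median instead, -17.2 kcal/mol plus 1.4 kcal/mol makes -15.8 kcal/mol, 0.2 kcal/mol away from the computed -16.0 kcal/mol, inside the class's margin of 1.1 kcal/mol; of the two the class's rule lands nearer.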